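`CC(C)(C)O[CH2:3][C:7](=O)[N:6]=[N+:5]=[N-:8]>>CC(C)(C)O[CH2:3][N:6]=[C:7]=O.[N:5]#[N:8]`

`CC(=O)OC[CH2:3][C:7](=O)[N:6]=[N+:5]=[N-:8]>>CC(=O)OC[CH2:3][N:6]=[C:7]=O.[N:5]#[N:8]`

The two reactions drawn here belong to one class: read from left to right, each is a Curtius rearrangement.

The tert-butoxy member and the acetoxymethyl member share the same reacting unit: an acyl azide, in which the carbonyl carbon C7 carries its oxygen, the azide chain N6, N5, N8 and the methylene carbon C3. The same bonds change in both reactions, in the same step. C3-C7 breaks, N6-N5 breaks and C3-N6 forms, so C3 passes from carbon to nitrogen with its substituent attached. C7-N6 rises to a double bond. N5 and N8 leave as dinitrogen, with a triple bond between them. The other product is an isocyanate, in which N6 joins C3 to C7 and C7 keeps its oxygen. The one group that differs stands directly on C3, the atom that changes its bonding partner from C7 to N6. In the tert-butoxy member, C3 bears an oxygen, and that oxygen carries a tertiary carbon with three methyl groups. In the acetoxymethyl member, C3 bears a methylene carbon, and that carbon carries the oxygen of an acetyl ester.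

Either member's barrier starts from the reactant at its lowest located minimum; the geometries come from B3LYP-D3(BJ)/def2-SVP for both kinds of energy, the harmonic frequencies from the same level; gaps of 1.0 kcal/mol or less are left uncalled; the level and the medium stay the same throughout: B3LYP-D3(BJ)/def2-SVP, in the gas phase; zero-point-corrected means that the zero-point energy of the harmonic vibrations is added to the electronic energy. In electronic energy one finds a barrier of 35.0 kcal/mol for the tert-butoxy member and of 36.1 kcal/mol for the acetoxymethyl member; between the two lies a gap of 1.1 kcal/mol, the tert-butoxy member being the lower. The tert-butoxy member comes to a barrier of 32.3 kcal/mol in the zero-point-corrected energy, the acetoxymethyl member to one of 33.1 kcal/mol; with 0.8 kcal/mol between the two, the barriers are too close to call. The barriers move by -2.7 kcal/mol for the tert-butoxy member and by -3.0 kcal/mol for the acetoxymethyl member between electronic energy and the zero-point-corrected energy; with its sign, as the acetoxymethyl member's barrier less the tert-butoxy member's, the gap reads +1.1 kcal/mol and then +0.8 kcal/mol: a move of 0.3 kcal/mol. With 297 pairs of 203 reactions of this class counted, the sizes of the moves have these medians: 3.0 kcal/mol for a barrier, 0.1 kcal/mol for a gap; for eight of ten gaps the move is 0.2 kcal/mol or less; of the 146 pairs whose gap is called in electronic energy, the order is kept in the zero-point-corrected energy by 141, turned round by none and too close to call for 5; the count holds this pair too. Should a further pair of this class come up, carry the gap over from electronic energy to the zero-point-corrected energy unchanged and allow 0.2 kcal/mol, which covers eight cases of ten; the barriers themselves move at least twice as far: 3.0 kcal/mol in the median against 0.1 kcal/mol; what is counted is how the change of the kind of energy carries through a pair, not the error of the harmonic treatment. Here the gap moves by 0.3 kcal/mol and so lies beyond the 0.2 kcal/mol that eight of ten keep; and the order that is called in electronic energy cannot be called in the zero-point-corrected energy.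

How often such an estimate holds was counted on some computed cases of the class; for further cases it may hold less often.

Outside that comparison, on the same geometries, the more reliable ωB97M-V/def2-TZVP gives electronic barriers of 28.9 kcal/mol for the tert-butoxy member and 28.1 kcal/mol for the acetoxymethyl member. By those values the two barriers are too close to rank. With zero-point energy, by the same corrections as above, they become 26.2 kcal/mol for the tert-butoxy member and 25.1 kcal/mol for the acetoxymethyl member, so there the acetoxymethyl member has the lower barrier.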